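Looking at the drawing, the alkyne and the azide are the parts that react: `c1(cccc(O)c1)/C=N/NC(c1ccc(cc1)-c1nc2ccccc2n1C[C:4]#[CH:7])=O.C1CCCCC1[N:6]=[N+:9]=[N-:2]>>c12c(nc(n2C[c:4]2[n:2][n:9][n:6]([cH:7]2)C2CCCCC2)-c2ccc(cc2)C(=O)N/N=C/c2cccc(c2)O)cccc1`. In the alkyne, C7 is the terminal carbon and carries just a hydrogen, while C4 carries a methylene group that ties it to a ring nitrogen of the benzimidazole. In the azide, N6 carries the cyclohexyl ring, N9 is the middle nitrogen, and N2 is the bare terminal nitrogen with nothing else on it. The benzene ring, the hydrazone arm and the phenol lie several bonds away from C4.

In kind, the step is a cycloaddition of an azide to a terminal alkyne that gives the 1,4-triazole. The neural network potential OrbMol v2 provided the energies and structures. The potential imitates ωB97M-V with def2-TZVPD. A small network trained on like steps at the potential's target DFT level corrected both geometries and energies.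

Two bonds form, C7-N6 and C4-N2, and none is drawn as breaking. The product carries a new five-membered ring. How close do the atoms of the two new bonds come at the transition state, and is one pair closer than the other? On distance, C4-N2 at the saddle, 2.16 Å, is longer than C7-N6, 2.10 Å. Set beside that, the product has a C7-N6 distance of 1.35 Å at the product end and C4-N2 at 1.36 Å at the path's product end.

Bond orders come next. GFN2-xTB yielded charges and Wiberg bond orders. How much bonding do the two new links show at the saddle point? There we find a C7-N6 bond order of 0.28 in the transition state and a C4-N2 bond order of 0.27. What has become of the alkyne, drawn as a triple bond in the reactant? The carbon pair shows a C7-C4 bond order of 2.58 at the saddle point. And the azide chain? It has an N6-N9 bond order of 1.46 and an N9-N2 bond order of 2.10.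

What does it cost to reach this geometry, and where does the step finish? Gas-phase electronic energy is meant, counted from the complex of the two partners. The climb comes out as a 26.4 kcal/mol barrier. Over the whole step the computation yields a -67.0 kcal/mol reaction energy from the first minimum to the last. The start is one located arrangement of the partners, in one conformer, which need not be the lowest.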